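I read the drawing first: `[CH2:9]=[S+:1][O-:3].O=C/[CH:4]=[CH:6]/c1ccco1>>O=C[C@H:4]1[CH2:9][S:1][O:3][C@@H:6]1c1ccco1`. C4 carries the formyl group. C6 carries the furan ring. C4 and C6 share the double bond of `O=C/[CH:4]=[CH:6]/c1ccco1`. In `[CH2:9]=[S+:1][O-:3]`, C9 is the methylene end and O3 is the other end, with S1 between them. S1 bears the formal plus charge and O3 the formal minus charge. Two new bonds close, C9-C4 and O3-C6. C9-S1 drops to a single bond. C4-C6 drops to a single bond. The product `O=C[C@H]1CSO[C@@H]1c1ccco1` has a five-membered ring. The saddle point on this path is exo, with the formyl group s-trans to the reacting C4-C6 double bond.

As drawn, from left to right, this step is a 1,3-dipolar cycloaddition of a sulfine (a thiocarbonyl oxide) to an alkene.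

What could one foresee from the structures alone? The forecaster reasoned that an electronic barrier would leave entropy out. It reasoned that the barrier would reflect only distortion and lost conjugation in the alkene partner. The forecaster reasoned that a weak carbon-sulfur pi bond and a carbon-carbon pi bond would be traded for a carbon-carbon sigma bond and a carbon-oxygen sigma bond. It expected the weak sulfur-oxygen single bond to offset part of that gain. It expected the lost conjugation between furan, alkene and aldehyde to offset some too. It expected a clearly downhill step.

Now I want a number. Unless something else is named, an energy here is an electronic energy at ωB97M-V/def2-TZVP on geometries from B3LYP-D3(BJ)/def2-SVP in the gas phase, and a barrier is counted from the separated molecules. How high is the saddle point? The calculation gives a barrier of 19.5 kcal/mol in electronic energy above the separated molecules at ωB97M-V/def2-TZVP//B3LYP-D3(BJ)/def2-SVP in the gas phase. On the height of the saddle point: the blind forecast of 16.0 kcal/mol for the barrier in electronic energy above the separated molecules at ωB97M-V/def2-TZVP//B3LYP-D3(BJ)/def2-SVP in the gas phase was 3.5 kcal/mol too low.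

From where else can I count? A second starting point gives a barrier of 25.1 kcal/mol in electronic energy above the complex of the two partners at ωB97M-V/def2-TZVP//B3LYP-D3(BJ)/def2-SVP in the gas phase. Now the distance between the two zeros, taken at the geometry's own level. Counted from the complex of the two partners the barrier in electronic energy at B3LYP-D3(BJ)/def2-SVP in the gas phase is 8.5 kcal/mol higher than counted from the separated molecules. The depth of the complex is no sharp number here: in a double-zeta basis close partners borrow each other's basis functions, and that lowers both the complex and the transition state by a few kcal/mol against the separated molecules.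

Next I keep the geometries and change the method. With the saddle point and the minima on both sides kept as optimised at B3LYP-D3(BJ)/def2-SVP, the barrier in electronic energy above the separated molecules in the gas phase comes to 8.6 kcal/mol at B3LYP-D3(BJ)/def2-SVP, 8.6 kcal/mol at B3LYP-D3(BJ)/6-31G(d), 19.4 kcal/mol at M06-2X/def2-TZVP, 21.8 kcal/mol at ωB97X-D/def2-TZVP and 19.5 kcal/mol at ωB97M-V/def2-TZVP. I take the shifts one at a time. Set against B3LYP-D3(BJ)/def2-SVP, B3LYP-D3(BJ)/6-31G(d)//B3LYP-D3(BJ)/def2-SVP moves the barrier, counted from the separated molecules, by 0.0 kcal/mol, which counts as about the same, both in electronic energy in the gas phase. Set against B3LYP-D3(BJ)/def2-SVP, M06-2X/def2-TZVP//B3LYP-D3(BJ)/def2-SVP raises the barrier, counted from the separated molecules, by 10.8 kcal/mol, both in electronic energy in the gas phase. Set against B3LYP-D3(BJ)/def2-SVP, ωB97X-D/def2-TZVP//B3LYP-D3(BJ)/def2-SVP raises the barrier, counted from the separated molecules, by 13.2 kcal/mol, both in electronic energy in the gas phase.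

Solvent comes last. One solvent, two models. Going from the gas phase to a conductor-like polarizable continuum model of acetonitrile at B3LYP-D3(BJ)/def2-SVP, in electronic energy, raises the barrier, counted from the separated molecules, by 2.4 kcal/mol. Going from the gas phase to the SMD (solvation model based on density) continuum model of acetonitrile at B3LYP-D3(BJ)/def2-SVP, in electronic energy, raises the barrier, counted from the separated molecules, by 1.1 kcal/mol. The other solvent, the same two models. Going from the gas phase to a conductor-like polarizable continuum model of toluene at B3LYP-D3(BJ)/def2-SVP, in electronic energy, raises the barrier, counted from the separated molecules, by 1.2 kcal/mol. Going from the gas phase to the SMD (solvation model based on density) continuum model of toluene at B3LYP-D3(BJ)/def2-SVP, in electronic energy, moves the barrier, counted from the separated molecules, by 0.6 kcal/mol, which counts as about the same.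

Where does the step lead? The path ends in a reaction energy in electronic energy between the minima at the two ends of the path at B3LYP-D3(BJ)/def2-SVP in the gas phase that comes to -24.0 kcal/mol. I also get a reaction energy in electronic energy between the minima at the two ends of the path at ωB97M-V/def2-TZVP//B3LYP-D3(BJ)/def2-SVP in the gas phase that comes to -21.2 kcal/mol. The last figure is a reaction energy in electronic energy between the separate, relaxed molecules of the two sides at ωB97M-V/def2-TZVP//B3LYP-D3(BJ)/def2-SVP in the gas phase that comes to -28.2 kcal/mol. The blind forecast of -31.0 kcal/mol for the reaction energy in electronic energy between the separate, relaxed molecules of the two sides at ωB97M-V/def2-TZVP//B3LYP-D3(BJ)/def2-SVP in the gas phase was 2.8 kcal/mol too low.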